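`Cl[C:2]1=[C:7](Oc2ccccc2)[O:4][C:9](=[O:8])[C:1]1=[O:6]>>[O+:8]#[C-:9].Cl[C:2]([C:7](Oc1ccccc1)=[O:4])=[C:1]=[O:6]`

`CC(=O)c1ccc([C:7]2=[C:2](Cl)[C:1](=[O:6])[C:9](=[O:8])[O:4]2)cc1>>CC(=O)c1ccc([C:7]([C:2](Cl)=[C:1]=[O:6])=[O:4])cc1.[C-:9]#[O+:8]`

The two reactions drawn here belong to one class: read from left to right, each is a loss of carbon monoxide from a furan-2,3-dione to an alpha-oxoketene.

One thing differs between the two drawings: the group on C7. The phenoxy member carries a phenoxy group there, joined to C7 through its oxygen. The 4-acetylphenyl member carries a benzene ring joined to C7 directly through a ring carbon, with an acetyl group at the para position of that ring.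

The rest is common to both. Each starting material is a five-membered ring of C1, C2, C7, O4 and C9, with O4 as the ring oxygen. C2 and C7 share the ring double bond, and C2 bears a chlorine. C1 is a ketone carbon carrying O6, and C9 is a lactone carbonyl carbon carrying O8, standing between C1 and O4.

Two bonds break, O4-C9 and C9-C1, and no bond forms between atoms that were apart. C9 comes off with O8 as carbon monoxide, and C9-O8 rises to a triple bond. In the open chain that remains, O4-C7 rises to a double bond, C2-C7 drops to a single bond and C1-C2 rises to a double bond.

The varied group stays on C7 throughout. C7 breaks no bond of its own; it stands next to O4, which loses C9, and next to C2. Besides carbon monoxide, each reaction gives an open-chain ketene, with C1 and C2 as its ketene carbons and chlorine on C2. The carbonyl at C7 is a phenyl ester in the phenoxy member and an aryl ketone in the 4-acetylphenyl member.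

For either member a barrier is the height above the reactant at its lowest located minimum; the barriers are given in electronic energy, in the gas phase; a gap is called only where it is larger than 1.0 kcal/mol; each structure is the one optimised at B3LYP-D3(BJ)/def2-SVP, whatever the level of its energy.

At B3LYP-D3(BJ)/def2-SVP the barrier is 21.1 kcal/mol for the phenoxy member and 35.0 kcal/mol for the 4-acetylphenyl member: the phenoxy member has the lower barrier, by 13.9 kcal/mol.

At B3LYP-D3(BJ)/def2-TZVP, the phenoxy member has a barrier of 18.0 kcal/mol and the 4-acetylphenyl member one of 31.3 kcal/mol: the two lie 13.3 kcal/mol apart, and the phenoxy member has the lower barrier.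

The change from B3LYP-D3(BJ)/def2-SVP to B3LYP-D3(BJ)/def2-TZVP moves the phenoxy member's barrier by -3.1 kcal/mol and the 4-acetylphenyl member's by -3.7 kcal/mol: the gap (the 4-acetylphenyl member's barrier less the phenoxy member's) goes from +13.9 kcal/mol to +13.3 kcal/mol and so moves by 0.6 kcal/mol.

With 345 pairs of 238 reactions of this class counted, a gap moves by 0.2 kcal/mol in the median where a barrier moves by 3.4 kcal/mol (sizes alone), and by 0.7 kcal/mol or less in eight pairs of ten; of the 196 pairs whose gap is called at B3LYP-D3(BJ)/def2-SVP, the order at B3LYP-D3(BJ)/def2-TZVP is the same in 179, the reverse in none and too close to call in 17; this pair is one of those counted.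

For a further pair of this class, the estimate of the gap at B3LYP-D3(BJ)/def2-TZVP is the gap at B3LYP-D3(BJ)/def2-SVP, to within 0.7 kcal/mol in eight cases of ten; the barriers themselves move at least twice as far: 3.4 kcal/mol in the median against 0.2 kcal/mol; what is counted is what the change of level does to a pair's gap, not the error of either level.

This pair's gap moves by 0.6 kcal/mol, within the allowance of 0.7 kcal/mol; and the order stands: the lower barrier is the phenoxy member's at B3LYP-D3(BJ)/def2-SVP and at B3LYP-D3(BJ)/def2-TZVP.

How often such an estimate holds was counted on some computed cases of the class; for further cases it may hold less often.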